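The question is which bonds have to be made and broken, between which atoms, in `CC(=O)[N-:6][N+:9](C)=[CH2:7].c1csc([C:5]#[CH:3])c1>>CC(=O)[N:6]1[N:9](C)[CH2:7][CH:3]=[C:5]1c1cccs1`, and what each reacting atom carries on the two sides of the arrow.

The step drawn here, read from left to right, is a 1,3-dipolar cycloaddition of an azomethine imine to an alkyne.

Two new bonds have to be made: C7-C3 forms and N6-C5 forms. Nothing is broken outright. C7-N9, a double bond in the azomethine imine, drops to a single bond. C3-C5, a triple bond in the alkyne, is a double bond in the product.

The azomethine imine `[CH2:7]=[N+:9](C)[N-:6]C(C)=O` offers a chain of three reacting atoms: N6, N9 and C7. N6 is the end with the formal negative charge, and it bears an acetyl group. N9 is the central atom, with the formal positive charge and a methyl group; it is joined to N6 by a single bond. C7 is the other end, a methylene carbon with two hydrogens.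

The alkyne `[CH:3]#[C:5]c1cccs1` offers C3 and C5. C3 is the terminal carbon and bears one hydrogen. C5 bears a thiophene ring, attached through the ring carbon next to sulfur.

As drawn, the methylene end C7 is joined to the terminal carbon C3, and the acylated nitrogen N6 to C5, the alkyne carbon that bears the thiophene ring.

The product `CC(=O)[N:6]1[C:5](c2cccs2)=[CH:3][CH2:7][N:9]1C` holds a new five-membered ring made up of N6, N9, C7, C3 and C5, and it has no formal charges. In this ring N6 bears the acetyl group, N9 the methyl group, C7 two hydrogens, C3 one hydrogen and C5 the thiophene ring.

Both barriers count from the separated molecules, at B3LYP-D3(BJ)/def2-SVP in the gas phase, with geometries and harmonic frequencies of that level; in this class two molecules meet at the saddle point.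

Vibrations keep half a quantum each even at absolute zero: the zero-point energy; its change on the way to the saddle point goes into the barrier.

The barrier goes from 5.5 kcal/mol in electronic energy to 6.1 kcal/mol with zero-point energy: by +0.6 kcal/mol.

Over 54 counted reactions of the class: a median of +1.0 kcal/mol, +0.7 kcal/mol to +1.2 kcal/mol for four in five.

Adding 1.0 kcal/mol to the electronic barrier of each of these reactions gave the one with zero-point energy to within 0.3 kcal/mol in at least four cases in five: the margin to keep.

Here: 6.5 kcal/mol by the sum, 6.1 kcal/mol by the calculation: 0.4 kcal/mol apart, outside the margin.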